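`CO/[CH:7]=[CH:5]\[CH:9]=[CH2:1].FC[CH:4]=[O:6]>>CO[C@H:7]1[CH:5]=[CH:9][CH2:1][C@@H:4](CF)[O:6]1`

`C[Si](C)(C)/[CH:7]=[CH:5]\[CH:9]=[CH2:1].FC[CH:4]=[O:6]>>C[Si](C)(C)[C@@H:7]1[CH:5]=[CH:9][CH2:1][C@H:4](CF)[O:6]1`

Taken from left to right as drawn, each of the two reactions is a hetero-Diels-Alder reaction of a diene with a heterodienophile.

The single change between the two structures is the group on C7: a methoxy group in the methoxy member, a trimethylsilyl group in the trimethylsilyl member. The left-hand side of each reaction holds two separate molecules. One is the diene, an open chain of C1, C9, C5 and C7 with double bonds at C1-C9 and C5-C7 and a methylene end at C1. The other is the heterodienophile, with a double bond at C4-O6 and a fluoromethyl group on C4. The right-hand side holds one molecule, a six-membered ring of C1, C9, C5, C7, O6 and C4. The bond changes are the same in both members. C1-C4 is a new bond, and C7-O6 is a new bond. C4-O6 drops to a single bond, as do C1-C9 and C5-C7, while C9-C5 rises to a double bond. No link between two atoms is gone. The varied group therefore sits on an atom whose bonds change: at the end of the diene chain on the left, and on the ring carbon bonded to O6 on the right.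

Only the level changes; the reaction energies stay electronic and in the gas phase; lower means further towards the negative; at 1.0 kcal/mol or less apart, two reaction energies are too close to call; structures are not part of the comparison: reactants and products are those optimised at B3LYP-D3(BJ)/def2-SVP for both levels; a reaction energy is, for both members, the difference between the separate, relaxed molecules of the two sides, left-hand side subtracted from right-hand side.

The reaction energies at B3LYP/def2-SVP are -26.7 kcal/mol (the methoxy member) and -23.7 kcal/mol (the trimethylsilyl member); the difference comes to 3.0 kcal/mol, and the lower value belongs to the methoxy member.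

The methoxy member's reaction energy at B3LYP-D3(BJ)/def2-SVP amounts to -33.9 kcal/mol, the trimethylsilyl member's to -30.2 kcal/mol; the two differ by 3.7 kcal/mol, with the methoxy member the lower.

Run the trimethylsilyl member's reaction forwards and the methoxy member's backwards, on paper: the energy of that exchange is the trimethylsilyl member's reaction energy less the methoxy member's.

Between B3LYP/def2-SVP and B3LYP-D3(BJ)/def2-SVP the shifts in reaction energy are -7.2 kcal/mol for the methoxy member, -6.5 kcal/mol for the trimethylsilyl member; the difference was +3.0 kcal/mol and becomes +3.7 kcal/mol: a change of 0.7 kcal/mol.

In this class, where 1,499 pairs of 1,358 reactions are counted, a reaction energy shifts by 6.8 kcal/mol in the median, a difference by 0.4 kcal/mol (sizes only); eight in ten differences change by 1.3 kcal/mol at most; a lower member can be named at B3LYP/def2-SVP in 1,148 pairs: at B3LYP-D3(BJ)/def2-SVP the same member is lower in 1,013, the other in 6, and the call is too close in 129; this pair was itself counted for the class.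

Looking ahead to the next pair of this class, the difference at B3LYP-D3(BJ)/def2-SVP can be put equal to the one at B3LYP/def2-SVP, a rule that is off by 1.3 kcal/mol or less eight times out of ten; the lower member stays the lower in 1,013 of 1,148 pairs that can be ranked; a difference changes by 0.4 kcal/mol in the median, a reaction energy on its own shifts by 6.8 kcal/mol: at least twice as much; whether either level is right in itself, these counts do not say.

Held against that rule, this pair's difference changes by 0.7 kcal/mol, within the rule's 1.3 kcal/mol; at B3LYP/def2-SVP as at B3LYP-D3(BJ)/def2-SVP, the lower reaction energy belongs to the methoxy member.

How often such an estimate holds was counted on some computed cases of the class; for further cases it may hold less often.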